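Two trifluoromethyl groups sit at the reacting atoms of `FC(F)(F)[C:3](=[O:1])[O:5][CH2:4][CH2:7]C(F)(F)F>>FC(F)(F)[C:3]([OH:1])=[O:5].FC(F)(F)[CH:7]=[CH2:4]`: one on the carbonyl carbon C3, the other on C7, the carbon next to the methylene carbon C4 that carries the ester oxygen. As drawn, from left to right, this step is an ester pyrolysis (syn elimination of an acid from a carboxylic or carbonic ester). The reactant `[O:1]=[C:3]([O:5][CH2:4][CH2:7]C(F)(F)F)C(F)(F)F` is an ester in which a trifluoroacetyl part is joined through O5 to a three-carbon chain. C3 carries its trifluoromethyl group, the carbonyl oxygen O1 and the ester oxygen O5, and it bears no hydrogen. C4 is a methylene carbon bonded to O5 and to C7. C7 is a second methylene carbon, bonded to C4 and to the second trifluoromethyl group, and H7 is one of its two hydrogens. One trifluoromethyl group therefore stands on the carbon that gives up the hydrogen, and the other on the carbon that holds both oxygens.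

The right-hand side shows two molecules, the acid `[O:5]=[C:3]([OH:1])C(F)(F)F` and the alkene `[CH2:4]=[CH:7]C(F)(F)F`. Reading from left to right, H7 passes from carbon to oxygen: H7-C7 breaks and H7-O1 forms. At the other end of the ester oxygen, C4-O5 breaks, and this bond is the one that parts the ester into two molecules. One bond thus forms and two break, and three further bonds change their order. O1, the carbonyl oxygen of the ester, ends as the hydroxyl oxygen of the acid, and C3-O1 drops to a single bond. O5, the ester oxygen, ends as the carbonyl oxygen of the acid, and O5-C3 rises to a double bond. C4 and C7, the carbons that lose O5 and H7, end as the two alkene carbons, and C7-C4 rises to a double bond. The trifluoromethyl group on C3 stays there and ends on the carboxyl carbon of the acid. The one on C7 ends on the alkene carbon that keeps one hydrogen, while C4 becomes the methylene end of the alkene with both of its hydrogens. All six fluorine atoms stay on the carbons that carry them as drawn. These changes belong to one step, and at the saddle point the reacting atoms O1, C3, O5, C4, C7 and H7 form a ring of six atoms.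

Energies are electronic, at B3LYP-D3(BJ)/def2-SVP in the gas phase, counted from the minimum at the reactant end of the path; how far a bond has come means the share made of its change in Wiberg bond order between the path's two ends. 47.0 kcal/mol up to the saddle point, +17.6 kcal/mol from end to end of the path. The saddle point has H7-O1 at 1.24 Å (bond order 0.41), H7-C7 at 1.37 Å (bond order 0.41) and C4-O5 at 1.96 Å (bond order 0.39). At the saddle point the three forming and breaking bonds have come 55% of their way on the mean; its class, 208 steps computed alike, has a median of 53%, with eight of ten from 50% to 55%: this step lies at the upper edge of that span, within a point of its end. Up to a reaction energy of +8.8 kcal/mol, their median, these steps make up the less uphill half, with saddle points at a median of 52%; the other half at 53%: within a point of each other: in this class the two halves do not part; this step is of the more uphill half. Taken class by class, 154 classes computed alike: the classes' saddle points lie at a median of 26% in the third with the most downhill median reaction energies (-108.0 kcal/mol to -35.0 kcal/mol), 39% in the middle third, 51% in the third at the uphill end (-10.0 kcal/mol to +38.3 kcal/mol); this step's class, at +8.8 kcal/mol, belongs to the last third; for related steps textbooks know this direction, the more downhill the earlier the saddle point, as the Hammond postulate. Eight of ten or more of the steps of this step's class keep within 3 points of its median; allow for as much on a next step of the class.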